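`COC(=O)[C:1]1=[C:8](c2ccoc2)[C@H:6]2O[C@@H:2]1[CH:4]=[CH:7]2`

C6-C7 and C2-C4 are the bonds to look at in `COC(=O)[C:1]1=[C:8](c2ccoc2)[C@H:6]2O[C@@H:2]1[CH:4]=[CH:7]2>>COC(=O)[c:1]1[c:8](-c2ccoc2)[cH:6]o[cH:2]1.[CH:7]#[CH:4]`. The step drawn here, read from left to right, is a retro-Diels-Alder loss of an alkyne from a 7-oxanorbornadiene to a furan.

Both are single carbon-carbon bonds of the reactant, and both break. No new sigma bond forms anywhere in this step: everything new comes from changes of bond order between atoms that are already joined. The reactant is a bicycle, a six-membered carbon ring spanned by one bridging oxygen atom. That oxygen is bonded to the two bridgehead carbons, C2 and C6, and each bridgehead carries one hydrogen. Two carbon bridges run between the bridgeheads. One is the pair C4 and C7, joined by a double bond, with one hydrogen on each and no other substituent. C4 is bonded to C2, and C7 to C6. The other is the pair C1 and C8, also joined by a double bond, and this pair holds both substituents. C1 is bonded to C2 and carries the methyl ester group. C8 is bonded to C6 and carries a furyl group, attached through a beta carbon of that ring.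

Breaking C6-C7 and C2-C4 releases the C4 and C7 pair as acetylene, in which C4-C7 is a triple bond and each carbon keeps its hydrogen. On the other side, C6-C8 rises to a double bond, C1-C2 rises to a double bond, and C8-C1 drops to a single bond. What is new in the product is a furan ring built on the former bridging oxygen, bearing the ester group on C1, the furyl group on C8, and one hydrogen each on C2 and C6.

Geometries from B3LYP-D3(BJ)/def2-SVP; on them electronic energies in the gas phase, barriers from the reactant at its lowest located minimum. -1.6 kcal/mol: by so much this step's barrier moves from B3LYP-D3(BJ)/def2-SVP, 39.4 kcal/mol, to B3LYP-D3(BJ)/def2-TZVP, 37.8 kcal/mol. The 193 steps of its class computed alike show -1.6 kcal/mol in the median for that change, eight of ten between -2.4 kcal/mol and -1.2 kcal/mol: this step lies inside that span. A next step of this class computed alike: its barrier at B3LYP-D3(BJ)/def2-SVP plus the class's median, give or take 0.8 kcal/mol, is what to expect at B3LYP-D3(BJ)/def2-TZVP: it held in eight of ten or more of these steps. On this step itself 39.4 kcal/mol with the median added gives 37.8 kcal/mol, 0.0 kcal/mol from the 37.8 kcal/mol at B3LYP-D3(BJ)/def2-TZVP: within that allowance; without the median added the miss is 1.6 kcal/mol; this step is one of the 193 steps counted.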